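`COc1cccc([C:3]2=[CH:1][C@H:7](C)[S:5](=O)(=O)[CH2:8]2)c1`

Note to self on this ring, so I can rebuild it from the drawing. C3 carries the aryl ring, whose methoxy group stands meta to C3. C1 has one hydrogen and is double-bonded to C3. C7 carries a methyl group and a hydrogen, and it is a stereocentre as drawn. C8 is a plain methylene between C3 and S5. S5 carries two oxygens and is bonded to both C7 and C8. The ring of C3, C1, C7, S5 and C8 has five atoms.

The step as drawn: `COc1cccc([C:3]2=[CH:1][C@H:7](C)[S:5](=O)(=O)[CH2:8]2)c1>>COc1cccc([C:3](/[CH:1]=[CH:7]\C)=[CH2:8])c1.O=[S:5]=O`

The step drawn here, read from left to right, is a cheletropic loss of sulfur dioxide from a 3-sulfolene to a diene.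

Reading one side against the other: C7-S5 breaks and C8-S5 breaks. C7-C1 rises to a double bond, C3-C8 rises to a double bond, and C1-C3 drops to a single bond. S5 leaves with its two oxygens, while the aryl ring stays on C3 and the methyl group stays on C7.

The saddle point and the minima on both sides were optimised at B3LYP-D3(BJ)/def2-SVP in the gas phase. Every other level here is a single point on those geometries. What is open? How high is the barrier at the geometry's own level? How far does the number differ at each other level, and in which direction? And what does the reaction energy come to, level by level?

What follows is electronic energy at B3LYP-D3(BJ)/def2-SVP in the gas phase wherever nothing else is named, with each barrier counted from the reactant at its lowest located minimum.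

Shifts first, one level at a time.

Set against B3LYP-D3(BJ)/def2-SVP, B3LYP/6-31G(d)//B3LYP-D3(BJ)/def2-SVP raises the barrier, counted from the reactant at its lowest located minimum, by 4.0 kcal/mol, both in electronic energy in the gas phase.

The next two levels share a functional and differ in basis set. For the first of the pair, set against B3LYP-D3(BJ)/def2-SVP, M06-2X/6-311+G(d,p)//B3LYP-D3(BJ)/def2-SVP raises the barrier, counted from the reactant at its lowest located minimum, by 8.9 kcal/mol, both in electronic energy in the gas phase. For the second, set against B3LYP-D3(BJ)/def2-SVP, M06-2X/def2-TZVP//B3LYP-D3(BJ)/def2-SVP raises the barrier, counted from the reactant at its lowest located minimum, by 13.0 kcal/mol, both in electronic energy in the gas phase.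

Two levels remain, each with a functional of its own. Set against B3LYP-D3(BJ)/def2-SVP, PBE0-D3(BJ)/def2-TZVP//B3LYP-D3(BJ)/def2-SVP raises the barrier, counted from the reactant at its lowest located minimum, by 13.4 kcal/mol, both in electronic energy in the gas phase. Closing the round, set against B3LYP-D3(BJ)/def2-SVP, ωB97X-D/6-311+G(d,p)//B3LYP-D3(BJ)/def2-SVP raises the barrier, counted from the reactant at its lowest located minimum, by 9.8 kcal/mol, both in electronic energy in the gas phase.

Now the barriers themselves, in that same order of levels, opening with the geometry's own. With the saddle point and the minima on both sides kept as optimised at B3LYP-D3(BJ)/def2-SVP, the barrier in electronic energy above the reactant at its lowest located minimum in the gas phase comes to 23.2 kcal/mol at B3LYP-D3(BJ)/def2-SVP, 27.2 kcal/mol at B3LYP/6-31G(d), 32.0 kcal/mol at M06-2X/6-311+G(d,p), 36.1 kcal/mol at M06-2X/def2-TZVP, 36.5 kcal/mol at PBE0-D3(BJ)/def2-TZVP and 32.9 kcal/mol at ωB97X-D/6-311+G(d,p).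

Then the two sides of the step as separate molecules, the diene on one side with sulfur dioxide beside it, and the ring on the other. Again the geometry's own level opens the round, and the calculation has a reaction energy in electronic energy between the separate, relaxed molecules of the two sides at B3LYP-D3(BJ)/def2-SVP in the gas phase that comes to 12.7 kcal/mol. Next in the order stands a reaction energy in electronic energy between the separate, relaxed molecules of the two sides at B3LYP/6-31G(d)//B3LYP-D3(BJ)/def2-SVP in the gas phase that comes to 10.2 kcal/mol. The pair sharing a functional brings a reaction energy in electronic energy between the separate, relaxed molecules of the two sides at M06-2X/6-311+G(d,p)//B3LYP-D3(BJ)/def2-SVP in the gas phase that comes to 17.4 kcal/mol, and then a reaction energy in electronic energy between the separate, relaxed molecules of the two sides at M06-2X/def2-TZVP//B3LYP-D3(BJ)/def2-SVP in the gas phase that comes to 20.5 kcal/mol. After these comes a reaction energy in electronic energy between the separate, relaxed molecules of the two sides at PBE0-D3(BJ)/def2-TZVP//B3LYP-D3(BJ)/def2-SVP in the gas phase that comes to 28.8 kcal/mol. The round closes on a reaction energy in electronic energy between the separate, relaxed molecules of the two sides at ωB97X-D/6-311+G(d,p)//B3LYP-D3(BJ)/def2-SVP in the gas phase that comes to 15.7 kcal/mol.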